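`COC(=O)[c:7]1c(=O)o[cH:5][cH:4][cH:1]1.c1coc([CH:3]=[CH2:8])n1`

Drawn with its labels, the step carries a methyl ester group on C7 of the pyrone ring and an oxazole ring on C3 of the alkene: `COC(=O)[c:7]1c(=O)o[cH:5][cH:4][cH:1]1.c1coc([CH:3]=[CH2:8])n1>>COC(=O)[C@:7]12C(=O)O[C@H:5]([CH:4]=[CH:1]1)[CH2:8][C@@H:3]2c1ncco1`. The step drawn here, read from left to right, is a Diels-Alder reaction of a 2-pyrone with an alkene.

The pyrone `COC(=O)[c:7]1[cH:1][cH:4][cH:5]oc1=O` is a six-membered ring of one oxygen and five carbons, with a ring carbonyl group between that oxygen and C7. At one reacting end, C7 has the ring carbonyl carbon as a neighbour and bears no hydrogen. At the other end, C5 bears one hydrogen and is bonded directly to the ring oxygen. Between these two ends lie C1 and C4, each with one hydrogen. Read with localised double bonds, the ring has them in C7-C1 and C4-C5. The alkene `[CH2:8]=[CH:3]c1ncco1` is a two-carbon chain on the oxazole carbon that stands between oxygen and nitrogen. Within that chain, C3 bears one hydrogen and C8 is a methylene end.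

The right side holds one molecule, the bridged lactone `COC(=O)[C@:7]12[CH:1]=[CH:4][C@H:5]([CH2:8][C@@H:3]1c1ncco1)OC2=O`. The C7-C3 bond is new, and the C5-C8 bond is new. No pair of atoms bonded on the left is unbonded on the right. C7-C1 drops to a single bond, C4-C5 drops to a single bond, and C3-C8 drops to a single bond, while C1-C4 rises to a double bond. C7 and C5 are the bridgeheads of the product, joined by three two-atom bridges: the lactone carbonyl carbon with its ring oxygen, C1 with C4, and C3 with C8. The carbons bearing the ester group and the oxazole ring are now direct neighbours, and C7, C5 and C3 are drawn with defined configuration.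

Only the level of the energy changes: the geometries are those of B3LYP-D3(BJ)/def2-SVP; the energies are electronic, in the gas phase; reaction energies are differences between the separate, relaxed molecules of the two sides. This step's reaction energy is -24.4 kcal/mol at B3LYP-D3(BJ)/def2-SVP and -30.7 kcal/mol at ωB97M-V/def2-TZVP; that is a shift of -6.3 kcal/mol. Over 317 counted steps of this class, the same change of level shifts the reaction energy by -5.2 kcal/mol in the median, by -6.4 kcal/mol to -4.2 kcal/mol in eight of ten; among those counted, this step lies inside that span. On a further step of the class, take 5.2 kcal/mol off the value at B3LYP-D3(BJ)/def2-SVP, and the result estimates its reaction energy at ωB97M-V/def2-TZVP; the margin is 1.2 kcal/mol, as far as that span reaches from the median; the margin is on the shift between the two levels alone, not on how accurate either level is. Applied to this step, the rule turns -24.4 kcal/mol into -29.6 kcal/mol (less 5.2 kcal/mol), where ωB97M-V/def2-TZVP gives -30.7 kcal/mol, a gap of 1.1 kcal/mol, inside the margin.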